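`C[C:1](C)=[CH:2][CH2:3][O:5][S@:6](=O)C1CC1>>C[C:1](C)([CH:2]=[CH2:3])[S:6](=O)(C1CC1)=[O:5]`

`COC[S@@:6](=O)[O:5][CH2:3][CH:2]=[C:1](C)C>>COC[S:6](=O)(=[O:5])[C:1](C)(C)[CH:2]=[CH2:3]`

The two reactions shown share their class: either one, taken from left to right as drawn, is a [2,3] rearrangement of an allyl sulfinate to an allyl sulfone.

The single change from the cyclopropyl member to the methoxymethyl member is the group on S6: a cyclopropyl ring in the one, a methoxymethyl group in the other. On the left-hand side of both stands an allyl sulfinate, with S6 bonded to O5, O5 to the methylene carbon C3, and C3 to C2, which carries a double bond to C1, the carbon with two methyl groups. On the right-hand side stands an allyl sulfone, in which S6 is bonded directly to C1 and C3 is the terminal carbon of a vinyl group. A new C1-S6 bond forms and the C3-O5 bond breaks. The C1-C2 bond drops to a single bond, C2-C3 rises to a double bond, and O5-S6 rises to a double bond, which leaves S6 with two doubly bonded oxygens on the right-hand side. The changed group stands on S6 on both sides, and S6 is an atom whose bonds change. In the cyclopropyl member a ring carbon is the atom bonded to S6. In the methoxymethyl member a methylene carbon is bonded to S6, and the group's oxygen is bonded to that methylene carbon.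

The reaction energies compared are electronic ones, for the gas phase; for both members the reaction energy is taken between the reactant and the product, each at its lowest located minimum, right-hand side less left-hand side; the four numbers rest on the structures optimised at B3LYP-D3(BJ)/def2-SVP; which member has the lower, that is the more negative, reaction energy is said only for differences above 1.0 kcal/mol.

The cyclopropyl member's reaction energy at B3LYP-D3(BJ)/def2-SVP amounts to 1.3 kcal/mol, the methoxymethyl member's to 3.1 kcal/mol; the cyclopropyl member's reaction energy is the lower of the two, by 1.8 kcal/mol.

The cyclopropyl member has a reaction energy of -10.6 kcal/mol at B3LYP-D3(BJ)/def2-TZVP, the methoxymethyl member one of -8.8 kcal/mol: a difference of 1.8 kcal/mol, and the cyclopropyl member lies lower.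

Run the methoxymethyl member's reaction forwards and the cyclopropyl member's backwards, on paper: the energy of that exchange is the methoxymethyl member's reaction energy less the cyclopropyl member's.

The cyclopropyl member's reaction energy shifts by -11.9 kcal/mol between B3LYP-D3(BJ)/def2-SVP and B3LYP-D3(BJ)/def2-TZVP; the methoxymethyl member's shifts by -11.9 kcal/mol; the difference is +1.8 kcal/mol both times: unchanged to the tenth.

For this class the count runs over 97 pairs, which draw on 65 reactions: one reaction energy shifts by 14.0 kcal/mol and a pair's difference by 0.4 kcal/mol (median sizes); in eight pairs out of ten the difference changes by 0.8 kcal/mol at most; a lower member is named at B3LYP-D3(BJ)/def2-SVP in 62 pairs; at B3LYP-D3(BJ)/def2-TZVP that member stays lower in 54, gives way in none, and the call is too close in 8; this pair is part of that count.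

For a pair of the class that was not counted, the difference at B3LYP-D3(BJ)/def2-SVP is kept as the estimate at B3LYP-D3(BJ)/def2-TZVP, with 0.8 kcal/mol either way covering eight cases out of ten; of the 62 ranked pairs the ranking survives in 54; single reaction energies are shifted at least twice as much, 14.0 kcal/mol against 0.4 kcal/mol in the median; the accuracy of either level is not what these counts test.

The rule holds exactly here: the difference is the same to the tenth at both settings; the ranking is the same both times: the cyclopropyl member lies lower at B3LYP-D3(BJ)/def2-SVP and at B3LYP-D3(BJ)/def2-TZVP.

How often such an estimate holds was counted on some computed cases of the class; for further cases it may hold less often.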